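`[CH:9]#[CH:8].c1cc(O[BH:2]Oc2ccoc2)co1`

Which groups sit on the reacting atoms? Boron B2 carries H2 and two oxygen atoms, and each of these oxygen atoms leads on to a furan ring. Carbons C8 and C9 each carry one hydrogen and are joined to each other by a triple bond. The step is drawn as `[CH:9]#[CH:8].c1cc(O[BH:2]Oc2ccoc2)co1>>c1cc(O[B:2](Oc2ccoc2)[CH:9]=[CH2:8])co1`.

As drawn, from left to right, this step is a hydroboration of an alkyne by a free monomeric borane, boron and hydrogen adding to one side over four centres.

What is each molecule? One molecule on the left is ethyne, with no substituent on either carbon. The other is the borane, whose two furan rings are alike: each has five ring atoms, one of them oxygen, and each is attached through a ring carbon that has no bond to the ring oxygen. On the right stands one molecule, an ethenyl group on boron, joined through C9.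

Which bonds are new and which are gone? Two bonds form, C9-B2 and C8-H2, and one breaks, B2-H2. H2 passes from B2 to C8. C9-C8 is a triple bond on the left side and a double bond on the right.

What sits at the reacting atoms on the product side? C9 bears B2 and its own hydrogen. C8 bears the former H2 and its own hydrogen, which makes it a methylene end. B2 has three neighbours, C9 and two oxygen atoms, and carries no hydrogen.

Reaction energies are differences between the separate, relaxed molecules of the two sides; the comparison is of electronic energies in the gas phase; both levels are run on one set of geometries, from B3LYP-D3(BJ)/def2-SVP. At B3LYP-D3(BJ)/def2-SVP this step's reaction energy is -54.8 kcal/mol; at B3LYP-D3(BJ)/def2-TZVP it is -50.3 kcal/mol: the reaction energy shifts by +4.5 kcal/mol. For this class (104 counted steps), the median shift is +4.4 kcal/mol and eight of ten fall between +4.0 kcal/mol and +5.3 kcal/mol; this step, one of those counted, lies inside that span. For a further step of this class, add 4.4 kcal/mol to the value at B3LYP-D3(BJ)/def2-SVP, and the result estimates its reaction energy at B3LYP-D3(BJ)/def2-TZVP, usually to within 0.9 kcal/mol, as far as that span reaches from the median; such a margin covers the move from one level to the other and says nothing of the error left at the second. Applied to this step, the rule turns -54.8 kcal/mol into -50.4 kcal/mol (plus 4.4 kcal/mol), against -50.3 kcal/mol at B3LYP-D3(BJ)/def2-TZVP, 0.1 kcal/mol away, inside the margin.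

How often such an estimate holds was counted on some computed cases of the class; for further cases it may hold less often.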